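`O=[c:3]1[nH][nH:7][c:9](O)[cH:6]1`

The bonds that change lie in a ring of four atoms: N7, C3, C6 and C9. In the reactant `O=[c:3]1[nH][nH:7][c:9](O)[cH:6]1` these four belong to a ring of five atoms, in which the fifth member is the unlabelled nitrogen that joins C3 to N7. C3 bears the carbonyl oxygen, C9 bears the hydroxyl group, and C6 sits between these two carbons with its one hydrogen.

What has to happen can be read from the products. The ring falls into two pieces, `O[C:9]#[CH:6]` and `O=[C:3]1N[NH:7]1`. N7-C9 breaks and C3-C6 breaks, which sets C9 and C6 free as a two-carbon fragment. N7-C3 forms, and with the unlabelled nitrogen already bonded to both atoms, a ring of three atoms closes. The bond C9-C6, which stays behind in the small fragment, is drawn as a triple bond in the product.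

Three questions are open. Do the two breaking bonds go one after the other, and where does the new bond stand among them? Where on the path does the transition state lie? How high is the barrier?

Two conventions come in here. In what follows, bond orders are Wiberg bond orders in the IAO basis. Also, energies are given in electronic energy at B3LYP-D3(BJ)/def2-SVP in the gas phase, unless something else is named, and a barrier is counted from the minimum at the reactant end of the path.

The place to look now is N7, the atom that gives up one carbon neighbour and takes on another, and beside it the bond C3-C6 on the opposite side of the ring of four. The calculation gives a point in the middle of the path: 49% into the stretch of the path in which the bonds change, the electronic energy at B3LYP-D3(BJ)/def2-SVP in the gas phase stands at 106.7 kcal/mol above the minimum at the reactant end of the path; N7-C3 is 1.75 Å long (bond order 0.38), C3-C6 is 1.57 Å long (0.85), N7-C9 is 1.94 Å long (0.58).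

How is the sequence of the two breaking bonds to be described? The calculation gives a plain statement on it: along the path N7-C9 changes before C3-C6. And the new bond against the same partner? Here too the calculation speaks: along the path C3-C6 lags behind N7-C3.

Where does each bond pass its midpoint? According to the calculation, N7-C9 is half changed at 50% of the stretch of the path in which the bonds change, and N7-C3 is half changed at 55% of that stretch. For the remaining bond, C3-C6 is half changed at 77% of that stretch.

Where does the top of the path lie? The calculation finds that the transition state lies at 72% of that stretch. As for its character, judged by how far the bond changes have come, the transition state is late.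

How high is that top? The calculation gives a barrier of 126.4 kcal/mol in electronic energy above the minimum at the reactant end of the path at B3LYP-D3(BJ)/def2-SVP in the gas phase. On the same geometries the second method gives a barrier of 126.0 kcal/mol in electronic energy above the minimum at the reactant end of the path at ωB97M-V/def2-TZVP//B3LYP-D3(BJ)/def2-SVP in the gas phase.

What remains is the product end, where the thing to look at is the contact still left between C3 and C6, and the ring of three atoms around N7 and C3. The calculation gives this for the close of the stretch: 99% into the stretch of the path in which the bonds change, the electronic energy at B3LYP-D3(BJ)/def2-SVP in the gas phase stands at 112.5 kcal/mol above the minimum at the reactant end of the path; N7-C3 is 1.42 Å long (bond order 0.94), C3-C6 is 2.15 Å long (0.16), N7-C9 is 2.60 Å long (0.01).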